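Which bonds have to be made and broken in `[BH3-:4][NH3+:5].COC(=O)CC(C)(C)[CH:6]=[O:2]>>[BH2:4][NH2:5].COC(=O)CC(C)(C)[CH2:6][OH:2]`? Two form, H5-O2 and H4-C6, and two break, H5-N5 and B4-H4. The step drawn here, read from left to right, is a transfer of two hydrogens from an amine borane to a carbonyl group.

Take the left side one molecule at a time. In the amine borane, B4 is bonded to N5. B4 carries three hydrogens, H4 among them, and N5 carries three hydrogens, H5 among them. As drawn, B4 bears a formal negative charge and N5 a formal positive charge.

What is the other molecule? It is an aldehyde with a methyl ester at its other end. C6 is the carbonyl carbon, double-bonded to O2, and it carries one hydrogen of its own. What sits next to C6? A carbon with no hydrogen on it, which bears two methyl groups and a methylene group. That methylene group leads on to the ester group. Does any atom of the ester group take part? The drawing gives it no forming or breaking bond.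

Now follow each hydrogen. H4 leaves B4 and ends on C6. H5 leaves N5 and ends on O2. What becomes of the carbonyl group? C6-O2 drops to a single bond, so C6 ends up with two hydrogens, the former H4 and the one it began with, and O2 ends as a hydroxyl oxygen carrying the former H5. The right side holds the primary alcohol `COC(=O)CC(C)(C)CO`, with the ester group, the two methyl groups and the methylene group drawn unchanged.

And the boron and nitrogen? B4 and N5 stay bonded to each other in `[BH2:4][NH2:5]`, with two hydrogens on each atom and no formal charges drawn. Count the hydrogens on the reacting atoms: B4 goes from three to two, N5 from three to two, C6 from one to two, and O2 from none to one. You can see the shape of the exchange from this count: the two hydrogens leave neighbouring atoms of one molecule, B4 and N5, and arrive on neighbouring atoms of the other, C6 and O2.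

A bond's progress is the share made of its change in Wiberg bond order from end to end of the path; the energies, electronic, in the gas phase, at B3LYP-D3(BJ)/def2-SVP, count from the complex of the two partners. This step's barrier is 7.4 kcal/mol and its reaction energy -17.8 kcal/mol. At the saddle point H5-O2 measures 1.42 Å (bond order 0.25), H4-C6 measures 1.36 Å (bond order 0.45), H5-N5 measures 1.12 Å (bond order 0.64) and B4-H4 measures 1.38 Å (bond order 0.49). On the mean the four forming and breaking bonds have come 38% of their way at the saddle point; the 235 steps of its class computed alike show a median of 38%, eight of ten between 34% and 40%: this step lies inside that span. Of these steps the half with a reaction energy of -17.5 kcal/mol or under has its saddle points at a median of 36%, the other half at 39%: in this class the bonds have come less far at the saddle points of the more downhill steps; this step is of the more downhill half. The 167 classes computed alike, cut in three by their median reaction energies: in the most downhill third (-107.9 kcal/mol to -35.0 kcal/mol) the classes' saddle points lie at a median of 26%, in the middle third at 39%, in the third at the uphill end (-7.8 kcal/mol to +38.4 kcal/mol) at 51%; this step's class, at -17.5 kcal/mol, is of the middle third; for related steps textbooks know this direction, the more downhill the earlier the saddle point, as the Hammond postulate. Eight of ten or more of the steps of this step's class keep within 4 points of its median; allow for as much on a next step of the class; less far the more downhill that next step is.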